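`C[S:8][O:7][C@@H:2](c1cccc(F)c1)[C:5]#[CH:1]`

A: C1-S8 has to form and C2-O7 has to break. In `[CH:1]#[C:5][C@@H:2]([O:7][S:8]C)c1cccc(F)c1`, S8 carries the methyl group and O7; C2 carries a hydrogen, the fluorinated aryl ring, O7 and the alkyne carbon C5; C1 is the terminal alkyne carbon.

B: Those are the two sigma changes. What happens to the bonds that stay?

A: C5-C2 rises to a double bond, and O7-S8 rises to a double bond. C1-C5 is drawn triple in the reactant and double in the product. In `C[S@:8](=[O:7])[CH:1]=[C:5]=[CH:2]c1cccc(F)c1`, S8 carries the methyl group, O7 and C1, and the chain C1, C5, C2 has two double bonds meeting at C5.

B: And the saddle point between them?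

A: There the reacting atoms C1, C5, C2, O7 and S8 form a ring of five atoms. The saddle point and the minima on both sides were optimised at B3LYP-D3(BJ)/def2-SVP, and each other level here is a single point on those geometries.

B: Then two things are open. How far does the barrier differ from level to level, and in which direction? And how high is it at each level?

A: The level is B3LYP-D3(BJ)/def2-SVP in the gas phase and the energies are given in electronic energy, unless something else is named; a barrier is counted from the reactant at its lowest located minimum.

B: Start with the first of the other levels. What does going there do to the barrier?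

A: Set against B3LYP-D3(BJ)/def2-SVP, B3LYP/6-31G(d)//B3LYP-D3(BJ)/def2-SVP moves the barrier, counted from the reactant at its lowest located minimum, by 0.8 kcal/mol, which counts as about the same, both in electronic energy in the gas phase.

B: And the remaining one?

A: Set against B3LYP-D3(BJ)/def2-SVP, M06-2X/6-31G(d)//B3LYP-D3(BJ)/def2-SVP raises the barrier, counted from the reactant at its lowest located minimum, by 9.2 kcal/mol, both in electronic energy in the gas phase.

B: Those are the shifts. What are the barriers themselves?

A: With the saddle point and the minima on both sides kept as optimised at B3LYP-D3(BJ)/def2-SVP, the barrier in electronic energy above the reactant at its lowest located minimum in the gas phase comes to 18.4 kcal/mol at B3LYP-D3(BJ)/def2-SVP, 17.5 kcal/mol at B3LYP/6-31G(d) and 27.6 kcal/mol at M06-2X/6-31G(d).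

B: What separates the two ends of the step, at the same three levels?

A: The conversion of `C#C[C@@H](OSC)c1cccc(F)c1` into `C[S@](=O)C=C=Cc1cccc(F)c1` comes with a reaction energy of 1.2 kcal/mol in electronic energy between the separate, relaxed molecules of the two sides at B3LYP-D3(BJ)/def2-SVP in the gas phase. Beside it stands a reaction energy of -2.7 kcal/mol in electronic energy between the separate, relaxed molecules of the two sides at B3LYP/6-31G(d)//B3LYP-D3(BJ)/def2-SVP in the gas phase. The third entry is a reaction energy of 5.5 kcal/mol in electronic energy between the separate, relaxed molecules of the two sides at M06-2X/6-31G(d)//B3LYP-D3(BJ)/def2-SVP in the gas phase. Outside that comparison, ωB97M-V/def2-TZVP, which benchmarks usually find more accurate, gives this step a barrier of 22.0 kcal/mol and a reaction energy of -6.0 kcal/mol on the same geometries. In electronic energy the step is therefore downhill, not uphill.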